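The bonds to be made and broken can be read off `Fc1cc(F)cc(S[C:5]([O:2][CH2:3][CH:6]=[CH2:7])=[S:1])c1>>Fc1cc(F)cc(S[C:5](=[O:2])[S:1][CH2:7][CH:6]=[CH2:3])c1`. S1-C7 forms, and O2-C3 breaks. In the reactant, C5 is the centre of the thiono group: it carries a double bond to S1, a single bond to O2 and a single bond to the other sulfur atom, whose aryl ring bears two fluorine atoms. O2 is bonded to C3, the methylene carbon of an allyl group; C3 is bonded to C6, and C6 is joined to the terminal carbon C7 by a double bond. S1 and C7 stand at the two ends of the chain S1, C5, O2, C3, C6, C7, so a bond between them closes a ring of six atoms. The drawn product holds the same six atoms with the double bonds moved: C5-O2 rises to a double bond and S1-C5 drops to a single bond; C3-C6 rises to a double bond and C6-C7 drops to a single bond. The allyl group is then attached to S1 through C7, and C3 is its terminal carbon. As drawn, from left to right, this step is a concerted [3,3] rearrangement of an O-allylic thiono compound to the S-allylic thiolo compound. At the transition state the six atoms of this ring lie roughly as in the boat form of cyclohexane, not as in its chair form.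

For the energies along the path, the level here is B3LYP-D3(BJ)/def2-SVP in the gas phase and the kind of energy electronic energy, save where another is named; a barrier is measured from the minimum at the reactant end of the path. For the bonds, by bond order is meant the Wiberg bond order in the IAO basis. S1-C7 and O2-C3 are the bonds to look at: the point at 3% of the stretch of the path in which the bonds change has an electronic energy at B3LYP-D3(BJ)/def2-SVP in the gas phase of 14.6 kcal/mol above the minimum at the reactant end of the path, with 2.86 Å for S1-C7 (bond order 0.05), 1.52 Å for O2-C3 (0.81). Where does the transition state lie? The transition state lies at 33% of the stretch of the path in which the bonds change. How high is the barrier? The calculation gives a 23.8 kcal/mol barrier at B3LYP-D3(BJ)/def2-SVP in the gas phase, in electronic energy, above the minimum at the reactant end of the path, and beside it stands a 29.1 kcal/mol barrier at ωB97M-V/def2-TZVP//B3LYP-D3(BJ)/def2-SVP in the gas phase, in electronic energy, above the minimum at the reactant end of the path. The path runs in one stage. Do O2-C3 and S1-C7 change together or one after the other? Along the path O2-C3 changes before S1-C7. O2-C3 reaches half of its change at 32% of the stretch of the path in which the bonds change, and S1-C7 reaches half of its change at 51% of that stretch. How far have the two bonds come at the transition state? The two forming and breaking bonds have made 40% of their change in bond order at the transition state, on average: by that measure (under 40% early, over 60% late) it is central; where it lies on the way, in per cent of the stretch, is another measure. Then S1-C7 and O2-C3 are the bonds to look at again: the point at 76% of the stretch of the path in which the bonds change has an electronic energy at B3LYP-D3(BJ)/def2-SVP in the gas phase of 11.4 kcal/mol above the minimum at the reactant end of the path, with 2.24 Å for S1-C7 (bond order 0.73), 2.36 Å for O2-C3 (0.06). The point at 76% of that stretch is not the path's end: its energy stands 25.2 kcal/mol above the minimum at the product end of the path. The step has a -13.8 kcal/mol reaction energy at B3LYP-D3(BJ)/def2-SVP in the gas phase, in electronic energy, between the minima at the two ends of the path.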